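The drawing: `C(C)(N/C(=N\[H])c1c(Nc2ccc(Oc3ccccc3)cc2)snc1[O-:7])C.[CH3:8][Cl:2]>>N(/[H])=C(\c1c([O:7][CH3:8])nsc1Nc1ccc(Oc2ccccc2)cc1)NC(C)C.[Cl-:2]`. The forecaster thought at once of backside attack at a methyl carbon. The forecaster assumed that O7 would attack C8 opposite Cl2. It reasoned that the height of the barrier would depend on how reluctant the nucleophile was. The forecaster judged O7 a poor nucleophile for an oxygen anion. It reasoned that the charge on O7 would spread into the isothiazole ring, more strongly than in an aryloxide. It argued that the neighbouring amidine group could steady the anion further through its nitrogen-bound hydrogen. The forecaster concluded that part of this stabilisation would be lost as charge moved toward chlorine. The forecaster expected only a moderate release of energy from the step. It reasoned that such an anion should face a barrier somewhat above that of an ordinary aryloxide. It expected a weak nucleophile to give a fairly central transition state, with C8-Cl2 clearly stretched and O7-C8 well above its length in the product.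

The step is a displacement of halide from an alkyl halide by an aryloxide. On the drawing, the substrate carries its negative charge on O7, and the chloromethane offers C8 with Cl2 attached. Two bonds change: O7-C8 forms and C8-Cl2 breaks. In the product O7 and C8 are bonded, and Cl2 has left as chloride. What I want to know from the calculation is how high the barrier is and how long those two bonds are at the saddle point.

A neural network potential named OrbMol v2 provided geometries and energies. The zero is the complex of the two partners, with gas-phase free energy (298 K, 1 atm, low modes after Grimme), where nothing else is named. For the step itself the computation yields a barrier of 20.0 kcal/mol. The blind guess of 24.0 kcal/mol for the barrier lies 4.0 kcal/mol over the calculated value. The path was traced from one initial conformer.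

Now to the structure at the top of that climb. The charges and the Wiberg bond orders stem from GFN2-xTB. Looking at charge, the substrate has given up charge at the saddle point, and the chloromethane has taken up charge at the transition state. Bond by bond, the saddle point carries O7-C8 with a bond order of 0.39 at the transition state and C8-Cl2 with a bond order of 0.48.

On the leaving side, the optimised structures show C8-Cl2 at 1.81 Å in the path's first minimum and a C8-Cl2 distance of 2.29 Å at the saddle point. The guess of 2.15 Å for C8-Cl2 is 0.14 Å shorter than the calculated value. On the attacking side, the computed structures show an O7-C8 distance of 1.43 Å at the product end and an O7-C8 distance of 1.97 Å at the saddle. The forecast of 1.93 Å for O7-C8 is 0.04 Å shorter than the calculated value. The potential approximates ωB97M-V with def2-TZVPD.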